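A: The forecaster could see the drawn structures, the bonds that change, the level and the medium, and it could see no number of the calculation. The step it faced was `C[SiH:5](C)[CH2:7][C:9](c1ccc(OC(F)(F)F)cc1)=[O:6]>>C[SiH:5](C)[O:6][C:9](c1ccc(OC(F)(F)F)cc1)=[CH2:7]`.

B: What name does the step carry?

A: As drawn, from left to right, this step is a 1,3-shift of a silyl group from carbon to oxygen.

B: Read the drawing for me before any reasoning starts.

A: Si5 bears two methyl groups and one hydrogen. C7 is a methylene joined to Si5 and to the carbonyl carbon C9, and C9 also carries an aryl ring with a trifluoromethoxy group para to it. Si5-O6 forms and Si5-C7 breaks. C9-O6 drops to a single bond and C7-C9 rises to a double bond.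

B: What did the forecaster make of the height of the climb?

A: The forecaster pictured Si5 bridging C7 and O6 at the transition state. It thought a small silyl group with hydrogen on silicon should ease the approach of the carbonyl oxygen. It judged the para substituent to be a remote influence on that oxygen. It reasoned that a shift of this kind would need heating, so it expected a barrier to match.

B: And the look of the transition state?

A: The forecaster reasoned that both bonds ran to the same silicon, so it expected them to progress in step. It concluded that the transition state should sit near the middle of the path. It expected Si5-C7 to be stretched from its normal value, and it expected Si5-O6 to be still somewhat long.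

B: Turn to the calculation. What kind of point did it locate?

A: The optimised saddle point has a single imaginary frequency of 423i cm-1. The path has a single stage.

B: Take the breaking bond.

A: The computed path has Si5-C7 measuring 1.91 Å at the reactant end of the path and Si5-C7 measuring 2.26 Å at the transition state. The forecast of 2.25 Å for Si5-C7 came out 0.01 Å too short, which counts as a hit.

B: Now the forming bond.

A: Here the calculation has Si5-O6 measuring 1.70 Å at the product end of the path and Si5-O6 measuring 1.96 Å at the transition state. The forecast of 1.95 Å for Si5-O6 came out 0.01 Å too short, which counts as a hit.

B: How far have the two bonds come?

A: The bond orders are of Wiberg's kind, in the IAO basis and the charges are IAO charges, at B3LYP-D3(BJ)/def2-SVP. The computed structure carries an Si5-O6 bond order of 0.43 at the transition state and an Si5-C7 bond order of 0.40. Si5-O6 stands at 56% of its change in bond order, and Si5-C7 stands at 54% of its change in bond order. The blind forecast that the transition state would be central holds: the saddle point is central.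

B: What about the pair of bonds around C9?

A: That part of the skeleton has a C7-C9 bond order of 1.33 at the transition state and a C9-O6 bond order of 1.36.

B: Which motion carries the imaginary mode?

A: Of the stretching of the two forming and breaking bonds in the imaginary mode, Si5-C7 makes up 70%.

B: And where does the charge sit on the two atoms that meet?

A: The calculation has O6 with a charge of -0.42 e at the reactant end of the path and O6 with a charge of -0.50 e at the transition state. For silicon it has Si5 with a charge of 0.97 e at the reactant end of the path and Si5 with a charge of 1.05 e at the transition state.

B: That leaves the energies.

A: Energies are given in free energy (low modes after Grimme, 1 M) at ωB97M-V/def2-TZVP//B3LYP-D3(BJ)/def2-SVP in the gas phase, unless something else is named, and a barrier is counted from the minimum at the reactant end of the path. Across the whole step the calculation has a reaction energy in free energy (low modes after Grimme, 1 M) between the minima at the two ends of the path at ωB97M-V/def2-TZVP//B3LYP-D3(BJ)/def2-SVP in the gas phase that comes to -9.1 kcal/mol.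

B: And the climb itself?

A: With the saddle point and the minima on both sides kept as optimised at B3LYP-D3(BJ)/def2-SVP, the barrier in free energy (low modes after Grimme, 1 M) above the minimum at the reactant end of the path in the gas phase comes to 30.8 kcal/mol at B3LYP-D3(BJ)/def2-SVP, 30.9 kcal/mol at M06-2X/6-311+G(d,p), 27.7 kcal/mol at M06-2X/def2-TZVP, 29.8 kcal/mol at PBE0-D3(BJ)/def2-SVP and 27.1 kcal/mol at ωB97M-V/def2-TZVP. The blind forecast of 27.0 kcal/mol for the barrier in free energy (low modes after Grimme, 1 M) above the minimum at the reactant end of the path at ωB97M-V/def2-TZVP//B3LYP-D3(BJ)/def2-SVP in the gas phase came out 0.1 kcal/mol too low, which counts as a hit.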